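How high is the barrier for this proton step, and how long are the bonds to the two moving hydrogens at the saddle point?

Let us begin with what the forecaster could see: the structures, the bonds that change, the method and the medium. It could see no number of the calculation. Here is the step as drawn: `[NH2+:5]([C@:8](Oc1ccccc1)([O-:4])OC(C)(C)C)[C@@](CO)(C)CCc1ccc(OCc2ccccc2)cc1.c1cc[nH:1][c:7](=[O:9])c1>>[C@@](C)(CO)(CCc1ccc(cc1)OCc1ccccc1)[NH:5][C@@:8]([OH:4])(Oc1ccccc1)OC(C)(C)C.[OH:9][c:7]1[n:1]cccc1`

The change drawn is a proton relay through 2-pyridone which converts a zwitterionic tetrahedral adduct into the neutral form.

Read the drawing with care. In the substrate, C8 carries O4 with a negative formal charge and N5 with a positive one. C8 also carries a tert-butoxy oxygen and a phenoxy oxygen. H5 sits on N5. In the pyridone, H1 sits on N1, and O9 is the carbonyl oxygen on C7. Two bonds form, O4-H1 and H5-O9, and two break, N5-H5 and N1-H1.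

The forecaster reasoned that a charge-separated adduct would be poorly stabilised in the gas phase. It argued that neutralising the adduct should release a great deal of energy. It reasoned that the alkoxide oxygen O4 would be a far stronger base than the deprotonated pyridone. It expected the three oxygens on C8 to make the ammonium unusually acidic. Both transfers should therefore run downhill. The forecaster concluded that the barrier should come from reorganising the ring formed by the pyridone and the adduct.

The forecaster reasoned that the alkoxide would supply the strongest driving force. H1 should therefore sit mainly on O4 in the transition state. H5 should remain between N5 and O9. The forecaster thought that N5 would hold H5 fairly well until O9 had gained anionic character. The forming H5-O9 bond should therefore be clearly longer than O4-H1 there.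

Now to the calculation. From here on, barriers start from the starting minimum, in gas-phase electronic energy; in that minimum the molecules lie together as a single complex. The source of energies and structures is OrbMol v2, which is a neural network potential.

Energetically the step comes out with a -1.1 kcal/mol reaction energy, from one end of the path to the other, with the products still together as one complex. At this level, and from complex to complex, the step releases less energy than the forecaster expected. The relay has a barrier of 6.1 kcal/mol, and the blind forecast of 3.0 kcal/mol for the barrier was 3.1 kcal/mol too low. Only one starting arrangement and conformer of the partners was followed.

H1 comes next. The reactant side has N1-H1 of length 1.05 Å at the reactant end, and the product side has an O4-H1 length of 0.99 Å in the path's last minimum. The saddle point shows an N1-H1 distance of 1.39 Å at the saddle point beside O4-H1 measuring 1.12 Å at the transition state. The forecast of 1.12 Å for O4-H1 turned out right to the printed digit.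

For the next numbers, the bond orders are of Wiberg's kind, by GFN2-xTB. Around H1 the saddle point has a bond order of 0.54 for O4-H1 at the saddle point and a bond order of 0.32 for N1-H1. Around H5 the same structure has a bond order of 0.70 for N5-H5 and a bond order of 0.19 for H5-O9. Two carbon-oxygen bonds there have a bond order of 1.13 for C8-O4 and a bond order of 1.38 for O9-C7.

That leaves the lengths around H5. The reactant side has N5-H5 at 1.04 Å in the path's first minimum, and the product side has H5-O9 of length 1.00 Å at the end of the path. The saddle point shows N5-H5 measuring 1.11 Å at the saddle beside an H5-O9 separation of 1.49 Å at the saddle. The forecast of 1.35 Å for H5-O9 lay 0.14 Å too short. The potential imitates ωB97M-V with def2-TZVPD. One shift fitted to DFT on like steps lowered the energy of the saddle point by three tenths of a kcal/mol. Zero-point energy is not part of the electronic energies, while a hydrogen moves in this step.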